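The bonds that have to be made and broken carry their atom labels in the reaction `C[CH:2]=[O:3].[H]/[N:1]=[C:9](/C)O>>C[CH:2]1[O:3][C:9](C)(O)[NH:1]1`. In this step a carbon-nitrogen bond forms, a carbon-oxygen bond forms, a carbon-nitrogen double bond becomes a single bond and a carbon-oxygen double bond becomes a single bond; the steps of its class, steps that start from two molecules, taken from a public data set and computed anew, all share this pattern of bonds between the same elements. Of a structure only the changing bonds, and which of them have an atom in common, decide on membership; 9 non-hydrogen atoms is the largest member's size.

One molecule, `C[CH:2]=[O:3]`, is acetaldehyde: its carbonyl carbon C2 carries a methyl group and a hydrogen, and its carbonyl oxygen O3 is bonded to C2 alone. The other, `[H]/[N:1]=[C:9](/C)O`, is acetimidic acid, the imidic acid form of acetamide: N1 carries one hydrogen and is doubly bonded to C9, and C9 carries a methyl group and a hydroxyl group. Each molecule brings one double bond to the step, C2-O3 in the one and C9-N1 in the other. N1-C2 forms and C9-O3 forms, and each of these new bonds joins an atom of one molecule to an atom of the other. In the same step C2-O3 drops to a single bond and C9-N1 drops to a single bond. At the saddle point the reacting atoms form a ring of four atoms. The product `C[CH:2]1[NH:1][C:9](C)(O)[O:3]1` holds a new saturated four-membered ring, in which O3 and N1 each bridge C2 and C9. N1 is now a ring amine nitrogen, C2 now bears one oxygen and one nitrogen, and C9 now bears two oxygens and one nitrogen.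

Geometries from B3LYP-D3(BJ)/def2-SVP; on them electronic energies in the gas phase, barriers from the separated molecules. At B3LYP-D3(BJ)/def2-SVP this step's barrier is 33.4 kcal/mol, at ωB97M-V/def2-TZVP 35.3 kcal/mol: a move by +1.9 kcal/mol. That move has a median of +1.0 kcal/mol in its class (88 steps computed alike) and runs from -0.4 kcal/mol to +2.4 kcal/mol in eight of ten: this step lies inside that span. The class moves by +1.0 kcal/mol in the median, by less than its allowance; on a single step the median may help or not; for a next step of this class computed alike, add the class's median to its barrier at B3LYP-D3(BJ)/def2-SVP and allow 1.4 kcal/mol either way for the barrier at ωB97M-V/def2-TZVP: it held in eight of ten or more of these steps. With nothing added this step's barriers at B3LYP-D3(BJ)/def2-SVP and at ωB97M-V/def2-TZVP lie 1.9 kcal/mol apart; once the median is added the distance is 0.9 kcal/mol (the sum: 34.4 kcal/mol): within the allowance. This step is one of the 88 steps counted.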